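`[CH:3]#[N+:8][CH2-:1].c1ccc([C:5]#[CH:6])nc1>>c1ccc([C:5]2=[CH:6][CH:3]=[N:8][CH2:1]2)nc1`

`[CH:3]#[N+:8][CH2-:1].COC[C:5]#[CH:6]>>COC[C:5]1=[CH:6][CH:3]=[N:8][CH2:1]1`

As drawn, from left to right, either reaction is a 1,3-dipolar cycloaddition of a nitrile ylide to an alkyne.

Common to the 2-pyridyl member and the methoxymethyl member is the nitrile ylide: C3, which carries one hydrogen, is joined by a triple bond to N8, and N8 is joined to the methylene carbon C1. N8 bears a formal positive charge and C1 a formal negative one. Common as well is the alkyne unit, whose terminal carbon C6 carries one hydrogen and whose inner carbon C5 carries the substituent. Two bonds form in each reaction: C3-C6 and C1-C5. No bond breaks as drawn. C6-C5, a triple bond in the alkyne, is a double bond in the product, and the carbon-nitrogen triple bond of the ylide also appears as a double bond there. The one group that differs stands directly on C5, an end of the new bond C1-C5. In the 2-pyridyl member it is a pyridine ring, bonded to C5 through the ring carbon next to the ring nitrogen. In the methoxymethyl member it is a methylene carbon that bears a methoxy oxygen. Each product is a five-membered ring of C1, C5, C6, C3 and N8, with that group on C5.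

The barriers are given in electronic energy, in the gas phase; a barrier means, for both members, the height above the separated molecules; no structure is optimised anew for either level: the geometries are those of B3LYP-D3(BJ)/def2-SVP; two barriers that lie 1.0 kcal/mol or less apart count as too close to call.

At B3LYP/def2-SVP, the 2-pyridyl member has a barrier of 8.9 kcal/mol and the methoxymethyl member one of 10.4 kcal/mol: the two lie 1.5 kcal/mol apart, and the 2-pyridyl member has the lower barrier.

At B3LYP-D3(BJ)/def2-SVP one finds a barrier of 3.2 kcal/mol for the 2-pyridyl member and of 5.4 kcal/mol for the methoxymethyl member: the two lie 2.2 kcal/mol apart, and the 2-pyridyl member has the lower barrier.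

Set against B3LYP/def2-SVP, B3LYP-D3(BJ)/def2-SVP moves the 2-pyridyl member's barrier by -5.7 kcal/mol and the methoxymethyl member's by -5.0 kcal/mol; taken as the methoxymethyl member's barrier less the 2-pyridyl member's, the gap is +1.5 kcal/mol at B3LYP/def2-SVP and +2.2 kcal/mol at B3LYP-D3(BJ)/def2-SVP, a move of 0.7 kcal/mol.

Among 242 counted pairs that 245 reactions of the class form, barriers move by 5.9 kcal/mol in the median, gaps by 0.7 kcal/mol, each taken without its sign; in eight of ten pairs the gap moves by 2.1 kcal/mol at most; 137 of the pairs have a gap that is called at B3LYP/def2-SVP: at B3LYP-D3(BJ)/def2-SVP the order is kept in 104 of these, turned round in 15 and too close to call in 18; this pair is among those counted.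

As for a further pair of this class, the gap at B3LYP-D3(BJ)/def2-SVP is estimated as the gap at B3LYP/def2-SVP, plus or minus 2.1 kcal/mol in eight cases of ten; a barrier by itself moves by 5.9 kcal/mol in the median, at least twice as far as a gap (0.7 kcal/mol); these numbers are on the change of level alone, not on how true either level is.

Here the gap moves by 0.7 kcal/mol, which is within the allowance of 2.1 kcal/mol; the 2-pyridyl member has the lower barrier at B3LYP/def2-SVP and at B3LYP-D3(BJ)/def2-SVP alike: the order holds.

How often such an estimate holds was counted on some computed cases of the class; for further cases it may hold less often.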